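`CCC(=O)c1ccc(-[c:3]2[n:9][n:1][n:8](C)[n:4]2)o1`

The question is what "the barrier" of the step below stands for, given that one saddle point can be quoted as several different numbers.

The reacting atoms lie in a five-membered ring of one carbon and four nitrogens. C3, the ring carbon, carries a furan ring, and that furan bears a propanoyl group on its other carbon next to the furan oxygen. N8 carries a methyl group. N4 stands between C3 and N8, while N9 and N1 form the other arc of the ring and carry no group at all.

The reaction as drawn is `CCC(=O)c1ccc(-[c:3]2[n:9][n:1][n:8](C)[n:4]2)o1>>CCC(=O)c1ccc([C:3]#[N+:4][N-:8]C)o1.[N:9]#[N:1]`. The step drawn here, read from left to right, is a loss of dinitrogen from a 2,5-disubstituted tetrazole to a nitrile imine.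

Two bonds break, C3-N9 and N8-N1, and N9 and N1 leave as a separate molecule with a triple bond between them. In the other product C3-N4 is drawn as a triple bond, N4 bears a positive formal charge and N8 a negative one, and the methyl group stays on N8. The furan ring and the propanoyl group stand unchanged on both sides of the arrow.

Three things are open. How high is the barrier? How far does that number move when the energy of the same structures comes from another level? And where does the step lead?

A barrier is a difference between two energies, and its zero has to be named with it. Barriers are counted from the reactant at its lowest located minimum; unless something else is named they are given in electronic energy, in the gas phase, at ωB97M-V/def2-TZVP//B3LYP-D3(BJ)/def2-SVP. For this saddle point the calculation finds a barrier of 52.3 kcal/mol in electronic energy above the reactant at its lowest located minimum at ωB97M-V/def2-TZVP//B3LYP-D3(BJ)/def2-SVP in the gas phase.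

What do other levels make of the same saddle point? With the saddle point and the minima on both sides kept as optimised at B3LYP-D3(BJ)/def2-SVP, the barrier in electronic energy above the reactant at its lowest located minimum in the gas phase comes to 44.0 kcal/mol at B3LYP-D3(BJ)/def2-SVP, 53.1 kcal/mol at M06-2X/6-31G(d), 51.4 kcal/mol at M06-2X/def2-TZVP, 55.7 kcal/mol at ωB97X-D/def2-SVP and 52.3 kcal/mol at ωB97M-V/def2-TZVP. Every one of these numbers belongs to one and the same saddle point.

Each can also be read as a shift from the level that supplied the geometries. Taken one at a time, in electronic energy in the gas phase, the change from B3LYP-D3(BJ)/def2-SVP to M06-2X/6-31G(d)//B3LYP-D3(BJ)/def2-SVP raises the barrier, counted from the reactant at its lowest located minimum, by 9.1 kcal/mol. Next, in electronic energy in the gas phase, the change from B3LYP-D3(BJ)/def2-SVP to M06-2X/def2-TZVP//B3LYP-D3(BJ)/def2-SVP raises the barrier, counted from the reactant at its lowest located minimum, by 7.4 kcal/mol. Third, in electronic energy in the gas phase, the change from B3LYP-D3(BJ)/def2-SVP to ωB97X-D/def2-SVP//B3LYP-D3(BJ)/def2-SVP raises the barrier, counted from the reactant at its lowest located minimum, by 11.7 kcal/mol.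

Where does the step lead? The step has a reaction energy of 22.2 kcal/mol in electronic energy between the minima at the two ends of the path at B3LYP-D3(BJ)/def2-SVP in the gas phase. It also has a reaction energy of 24.4 kcal/mol in electronic energy between the minima at the two ends of the path at ωB97M-V/def2-TZVP//B3LYP-D3(BJ)/def2-SVP in the gas phase.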